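Consider the rearrangement `[H]/[N:8]=[C:4](/C)[O:1][CH:3]1CC1>>C[C:4]([NH:8][CH:3]1CC1)=[O:1]`, in which a cyclopropyl group bound to oxygen in the reactant is bound to nitrogen in the product. How high is the barrier, and which of the two bonds at the cyclopropyl carbon, O1-C3 or N8-C3, is further along at the transition state? On the convention of the answer: the level is B97-D3/def2-mSVP in the gas phase and the energies are given in enthalpy, unless something else is named; a barrier is counted from the reactant as the data set optimised it. The energies at B97-D3/def2-mSVP are those of the data set of Grambow, Pattanaik and Green; the set checked that the motion of the imaginary mode fits the bonds that change and reports no path followed down from the saddle point; bond orders, charges and any energy named at B3LYP-D3(BJ)/def2-SVP are ours, on the data set's geometries.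

The solution begins with the drawn structures. In the reactant `[H]/[N:8]=[C:4](/C)[O:1][CH:3]1CC1`, C4 carries a methyl group, a double bond to N8 and a single bond to O1, and O1 holds the ring carbon C3. In the product `C[C:4]([NH:8][CH:3]1CC1)=[O:1]`, C3 is attached to N8, and C4 is drawn with a double bond to O1. Two bonds at C3 therefore change: O1-C3 breaks and N8-C3 forms. Within the same frame, C4-O1 rises to a double bond and C4-N8 drops to a single bond. O1 and N8 are both bonded to C4, so the reacting atoms N8, C4, O1 and C3 close a ring of four atoms at the saddle point.

The question of the barrier comes next. The forecaster reasoned that a ring this small would force C3 into an awkward arrangement between nitrogen and oxygen, and that this should cost much energy. It reasoned that a cyclopropyl carbon holds its outer bonds tightly and would resist flattening, which should give no relief and might add to the cost. The forecaster thought that the nucleophilic nitrogen lone pair and the good leaving oxygen would keep the barrier from being extreme. The calculation gives a 47.1 kcal/mol barrier in enthalpy at B97-D3/def2-mSVP in the gas phase (above the reactant as the data set optimised it). On the height of the barrier: the blind forecast of 47.0 kcal/mol for the barrier in enthalpy at B97-D3/def2-mSVP in the gas phase (above the reactant as the data set optimised it) came out 0.1 kcal/mol too low, which counts as a hit.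

The two sides of the reaction are then compared. The calculation gives a reaction energy of -19.5 kcal/mol in enthalpy at B97-D3/def2-mSVP in the gas phase (between the two sides as the data set optimised them). For the back reaction it gives a reverse barrier of 66.6 kcal/mol in enthalpy at B97-D3/def2-mSVP in the gas phase (above the product as the data set optimised it).

The geometry at C3 is the next question. The forecaster expected the amide to be the more stable side. From this it inferred that both partial bonds should be long, and that the forming bond to nitrogen would be somewhat longer than the stretched bond to oxygen. For reference, the calculation places O1-C3 at 1.42 Å in the reactant as the data set optimised it and N8-C3 at 1.44 Å in the product as the data set optimised it. The saddle point shows 2.10 Å for N8-C3 and 2.04 Å for O1-C3 at the transition state. On the forming bond: the forecast of 2.05 Å for N8-C3 came out 0.05 Å too short, which counts as a hit. On the breaking bond: the forecast of 1.95 Å for O1-C3 came out 0.09 Å too short, which counts as a hit.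

How far has each bond come? Distances of different bond types are awkward to compare, and bond orders serve here: by bond order is meant the Wiberg bond order in the IAO basis, by charge the IAO charge, at B3LYP-D3(BJ)/def2-SVP on the data set's geometries. The calculation finds N8-C3 with a bond order of 0.42 at the transition state and O1-C3 with a bond order of 0.39. In the frame it finds C4-O1 with a bond order of 1.37 and C4-N8 with a bond order of 1.56. Expressed as shares of the change, N8-C3 stands at 41% of its change in bond order, and O1-C3 stands at 59% of its change in bond order. At the transition state, O1-C3 is further along than N8-C3. As for the position of the saddle point, on average the two forming and breaking bonds stand at 50% of their change in bond order at the transition state, and the saddle point is central.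

In short: a barrier of 47.1 kcal/mol in enthalpy at B97-D3/def2-mSVP in the gas phase (above the reactant as the data set optimised it); O1-C3 further along than N8-C3 at the transition state.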